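Start with what the forecaster could see, and what it could not. It had the two drawn molecules, the product, the list of bonds that change, and the method to be used. It had no energy, no distance and no bond order from the calculation. You are in the same position for the next few minutes, so look at the drawing: `F[C:8](=[CH2:9])[CH:4]=[O:2].CCO[CH:1]=[CH2:6]>>CCO[C@@H:1]1[CH2:9][C:8](F)=[CH:4][O:2][CH2:6]1`.

Who is who? Let me fix the names: partner A is `[CH2:9]=[C:8](F)[CH:4]=[O:2]`, which bears O2, C4, C8 and C9, and partner B is `[CH2:6]=[CH:1]OCC`, which bears C1 and C6. Two new bonds appear in the product, C9-C1 forms and O2-C6 forms, and the product is a six-membered ring containing one oxygen. The ethoxy group stands on C1, the fluorine on C8.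

How did the forecaster reason from there? The forecaster reasoned that electrons would flow from the vinyl ether to the enal. It expected the ethoxy group to stabilise positive character growing on C1, and mistook this effect, which makes C6 rather than C1 the nucleophilic carbon, for a reason that C9-C1 should be the more developed bond at the saddle point. It expected O2-C6 to be still long there. The forecaster thought the fluorine would make the enal a somewhat better taker of electrons. It expected a small electronic barrier, and it reasoned that bringing two molecules into one should add an entropic penalty on top. The reactants should be only mildly distorted in the forecaster's view, and it concluded that the transition state would be early.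

Now to the optimised saddle point, where the reacting atoms form a ring of six atoms, exo. What separates the two carbon atoms? The structure shows a C9-C1 distance of 2.06 Å at the transition state. On this carbon-carbon contact, the forecast of 2.10 Å for C9-C1 was 0.04 Å too long, which counts as a hit. And the contact to oxygen? Here you find an O2-C6 distance of 2.01 Å. The forecast of 2.70 Å for O2-C6 was 0.69 Å too long.

How far along is the bonding? A word on definitions before you read anything: bond orders are Wiberg bond orders in the IAO basis and charges are IAO charges, at B3LYP-D3(BJ)/def2-SVP. In the calculation, C9-C1 has covered 49% of the way to its product bond order at the transition state, and O2-C6 has covered 43% of the way to its product bond order. You can also note that on average the two forming bonds stand at 46% of their change in bond order. Concerning the position of the saddle point along the path, the blind forecast that the transition state would be early does not hold: this is a central transition state.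

What does it cost to bend each molecule into that shape? You need the convention for energies at this point: what follows is free energy (low modes after Grimme, 1 atm) at ωB97M-V/def2-TZVP on geometries from B3LYP-D3(BJ)/def2-SVP in the gas phase wherever nothing else is named, with each barrier counted from the separated molecules. The computed breakdown has an electronic distortion energy of partner A of 22.6 kcal/mol at B3LYP-D3(BJ)/def2-SVP in the gas phase. Beside it stands an electronic distortion energy of partner B of 15.7 kcal/mol at B3LYP-D3(BJ)/def2-SVP in the gas phase. What the two bent molecules get back from each other is an electronic interaction energy of -11.4 kcal/mol between the two distorted partners at the transition state at B3LYP-D3(BJ)/def2-SVP in the gas phase.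

How high is the barrier itself? The calculation gives a 50.6 kcal/mol barrier in free energy (low modes after Grimme, 1 atm) above the separated molecules at ωB97M-V/def2-TZVP//B3LYP-D3(BJ)/def2-SVP in the gas phase. For that height, the blind forecast of 23.5 kcal/mol for the barrier in free energy (low modes after Grimme, 1 atm) above the separated molecules at ωB97M-V/def2-TZVP//B3LYP-D3(BJ)/def2-SVP in the gas phase was 27.1 kcal/mol too low.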